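The bonds to break in `N#CC[C@@H:2]1[CH:5]=[CH:9][CH2:6][N:1]=[N:3]1>>N#CC/[CH:2]=[CH:5]/[CH:9]=[CH2:6].[N:1]#[N:3]` are C2-N3 and C6-N1, and nothing new forms between atoms that were unbonded. Everything else is a change of order between atoms already joined. C2-C5 rises to a double bond. C9-C6 rises to a double bond too. N1-N3 rises to a triple bond. C5-C9 drops to a single bond.

Now the reactant, walking round the ring as drawn. C2 carries the cyanomethyl side chain and one hydrogen, and it is bonded to C5 and N3. C5 and C9 are the ring alkene, with one hydrogen each. C6 is the ring methylene, bonded to C9 and N1. N1 and N3 are joined by a double bond, and each of them holds one ring carbon. That makes a six-membered ring of four carbons and two nitrogens.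

Cut C2-N3 and C6-N1 and two fragments remain: the two nitrogens as dinitrogen, `N#N`, and the four-carbon chain C2, C5, C9, C6, which is the diene `[CH2:6]=[CH:9]/[CH:5]=[CH:2]/CC#N`. No hydrogen moves: C2, C5 and C9 each keep their one hydrogen, and C6 keeps its two and becomes the methylene end of the diene. The cyano group and the methylene that links it to C2 are spectators. The stereocentre at C2 is there in the reactant as drawn and absent from the product, where C2-C5 is drawn as a trans double bond.

How high is the saddle point between the ring and the two fragments?

Energies are electronic, at B3LYP-D3(BJ)/def2-SVP; the barrier is counted from the minimum at the reactant end of the path; each number in a solvent rests on single points at the gas-phase geometries and is set against the gas phase; 0.5 kcal/mol or less counts as about the same. For this ring opening the calculation gives a barrier of 9.4 kcal/mol in the gas phase. For acetonitrile, the conductor-like model raises the barrier by 1.4 kcal/mol; SMD raises it by 2.0 kcal/mol. For toluene, the conductor-like model raises the barrier by 0.8 kcal/mol; SMD raises it by 1.1 kcal/mol. In the conductor-like model the barrier comes out 0.6 kcal/mol higher in acetonitrile than in toluene. Charges are IAO charges. The labelled atoms are the four ring carbons C2, C5, C9 and C6 and the two ring nitrogens N1 and N3, and the bonds that change at them are C2-N3, C6-N1, C2-C5, C9-C6, N1-N3 and C5-C9. The labelled atoms bear about as much charge, whatever its sign, at the transition state as at the reactant end of the path. Take 100 steps computed alike whose labelled atoms bear about as much charge, signs aside, at the transition state: acetonitrile in the conductor-like model lowers the barrier in 51 of them, leaves it about the same in 33 and raises it in 16; this step is among the 16 with the higher barrier; in SMD acetonitrile raises this step's barrier.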